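Question: which bonds does this step make and lose, and what does the calculation give for it?

On the left of `C[C:4](C)=[CH:5][CH2:9][O:6][S@:8](=O)c1ccco1>>C[C:4](C)([CH:5]=[CH2:9])[S@@:8](=O)(c1ccco1)=[O:6]`, two methyl groups sit on C4 and a furan ring sits on S8. The step drawn here, read from left to right, is a [2,3] rearrangement of an allyl sulfinate to an allyl sulfone.

The left-hand molecule is a sulfinate ester. Its carbon chain runs from C4 through C5, a carbon with one hydrogen, to the methylene carbon C9, with a double bond between C4 and C5. C9 is bonded to O6, and O6 links the chain to S8. S8 also carries a second oxygen, doubly bonded, and the furan ring, through the ring carbon next to the furan oxygen. The right-hand molecule is a sulfone: S8 carries two doubly bonded oxygens, O6 among them, along with the furan ring and C4. C4 holds its two methyl groups and C5, and C5 and C9 make up a vinyl group with a terminal methylene. The new bond is C4-S8. C9-O6 breaks. C5-C9 rises to a double bond, C4-C5 drops to a single bond, and O6-S8 rises to a double bond. The reacting atoms C4, C5, C9, O6 and S8 form a ring of five atoms at the transition state.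

All energies are electronic energies in the gas phase; by reaction energy is meant the difference between the reactant and the product, each at its lowest located minimum; both levels are run on one set of geometries, from B3LYP-D3(BJ)/def2-SVP. From B3LYP-D3(BJ)/def2-SVP to ωB97M-V/def2-TZVP this step's reaction energy goes from 5.7 kcal/mol to -7.6 kcal/mol; the shift is -13.3 kcal/mol; the two levels give the reaction energy opposite signs. In this class, with 97 steps counted, the median shift is -14.6 kcal/mol, with eight of ten between -15.5 kcal/mol and -13.5 kcal/mol; this step is among those counted and lies over that span. With a further step of this class in hand, its reaction energy at B3LYP-D3(BJ)/def2-SVP less 14.6 kcal/mol stands for the one at ωB97M-V/def2-TZVP, usually to within 1.1 kcal/mol (how far the span above reaches from its median); the margin tells how well the one level can stand in for the other in this class, not how accurate either is. This step by the rule: 5.7 kcal/mol less 14.6 kcal/mol comes to -8.9 kcal/mol, against -7.6 kcal/mol at ωB97M-V/def2-TZVP; the difference, 1.3 kcal/mol, is outside the margin.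

How often such an estimate holds was counted on some computed cases of the class; for further cases it may hold less often.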